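One group separates the two alkynes `FC(F)(F)OC[C:6]#[CH:3]` and `COCC[C:6]#[CH:3]`: the methylene carbon bonded to C6 bears a trifluoromethoxy group in the one and a methoxymethyl group in the other. Each alkyne meets the same azide, `COC[N:9]=[N+:1]=[N-:2]`. The trifluoromethoxy member runs as `COC[N:9]=[N+:1]=[N-:2].FC(F)(F)OC[C:6]#[CH:3]>>COC[n:9]1[n:1][n:2][c:6](COC(F)(F)F)[cH:3]1`, the methoxymethyl member as `COC[N:9]=[N+:1]=[N-:2].COCC[C:6]#[CH:3]>>COCC[c:6]1[n:2][n:1][n:9](COC)[cH:3]1`. Both products hold a five-membered ring. The new bonds are N9-C3 and N2-C6. C6 gains a bond, the methylene is its neighbour, and the changed group stands on that methylene, not on a reacting atom but on the atom beside one.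

Does a change at that distance reach the barrier? Does it reach both new bonds alike, and the charges on the alkyne carbons?

How high is each barrier? Energies are given in electronic energy at ωB97M-V/def2-TZVP//B3LYP-D3(BJ)/def2-SVP in the gas phase and a barrier is counted from the separated molecules, unless something else is named. The calculation finds that from the trifluoromethoxy member to the methoxymethyl member the barrier in electronic energy above the separated molecules at ωB97M-V/def2-TZVP//B3LYP-D3(BJ)/def2-SVP in the gas phase goes up by 4.2 kcal/mol, from 16.6 kcal/mol to 20.8 kcal/mol.

What do the two transition states look like at the reacting atoms? Throughout, the bond orders are of Wiberg's kind, in the IAO basis and the charges are IAO charges, at B3LYP-D3(BJ)/def2-SVP. The changed group stands on the C6 side of the alkyne. The next bond to ask about is N2-C6. Comparing the two saddle points, N2-C6 at the transition state of the trifluoromethoxy member, 2.24 Å, is longer than that bond at the transition state of the methoxymethyl member, 2.19 Å.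

How does N9-C3 stand beside it in each member? In the optimised structures, N9-C3 at the transition state of the trifluoromethoxy member, 2.15 Å, is shorter than N2-C6, 2.24 Å. Next to it, N9-C3 at the transition state of the methoxymethyl member, 2.18 Å, and N2-C6, 2.19 Å, are about the same.

How far has each bond come? At the transition state of the trifluoromethoxy member, N9-C3 and N2-C6 are about equally far along, and at the transition state of the methoxymethyl member, N9-C3 and N2-C6 are about equally far along. On the whole path, the transition state is early in both members.

What charge sits on the alkyne carbons? On C6, the atom beside the methylene, the charge on C6 at the transition state of the trifluoromethoxy member, -0.07 e, is more negative than that at the transition state of the methoxymethyl member, -0.04 e. On the terminal carbon C3, the charge on C3 at the transition state of the trifluoromethoxy member, -0.18 e, is more positive than that at the transition state of the methoxymethyl member, -0.21 e. On the azide side, the two members are about the same in the charge on N9 and the charge on N2, all at the transition state.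

Where does the step end? The reaction energy in electronic energy between the separate, relaxed molecules of the two sides at ωB97M-V/def2-TZVP//B3LYP-D3(BJ)/def2-SVP in the gas phase for the methoxymethyl member, -75.2 kcal/mol, is higher than that for the trifluoromethoxy member, -77.1 kcal/mol.

One pair of barriers remains, those from the geometry calculation. The barrier in electronic energy above the separated molecules at B3LYP-D3(BJ)/def2-SVP in the gas phase for the methoxymethyl member, 15.0 kcal/mol, is higher than that for the trifluoromethoxy member, 11.0 kcal/mol.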